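In the drawing `C1C[N+:6]([O-:3])=[CH:1]C1.N#CC[C:9]#[CH:7]>>N#CC[C:9]1=[CH:7][C@H:1]2CCC[N:6]2[O:3]1`, C1 carries one hydrogen and a ring methylene, C7 carries one hydrogen, and C9 carries a methylene with a cyano group on it. The left-hand molecule is a cyclic nitrone: a five-membered ring of N6, C1 and three methylene carbons, with a double bond between C1 and N6 and with O3 on N6. N6 has the formal plus charge and O3 the formal minus charge. The right-hand molecule is a terminal alkyne, with the triple bond C7-C9 at one end of a chain and the cyano group at the other. The two molecules join in the same step: C1-C7 forms and O3-C9 forms, so C1 bonds to the hydrogen-bearing end of the alkyne and O3 to the end with the side chain. C1-N6 drops to a single bond, and C7-C9 becomes a double bond. The product has a new five-membered ring of O3, N6, C1, C7 and C9, which shares C1-N6 with the old ring. C1 now bears C7 as a new neighbour, O3 bears C9, and neither N6 nor O3 carries a formal charge. 55 reactions that we have computed ourselves make up a card (a summary in numbers, counted over reactions of one class) of this reaction's class: each is, as drawn, a 1,3-dipolar cycloaddition of a nitrone to an alkyne; these reactions all pair a nitrone with a terminal alkyne; of each the card counts the path that bonds the substituted carbon of the alkyne to the oxygen end of the dipole. The setting: electronic energy, ωB97M-V/def2-TZVP//B3LYP-D3(BJ)/def2-SVP, the gas phase; a barrier is measured from the separated molecules. Half of the card's barriers lie under 10.6 kcal/mol, half over it; the middle eight tenths reach from 8.0 kcal/mol to 12.7 kcal/mol. Estimating each member by the median of all the others gives a mean absolute error of 1.5 kcal/mol, and 67% of the members come out within two kcal/mol. For this reaction the estimate, the median of the other members, is 10.6 kcal/mol. This reaction's calculated barrier is 8.7 kcal/mol. Against the card's middle eight tenths this barrier lies inside the span. At 1.9 kcal/mol too high, the estimate's miss is larger than the card's mean error of 1.5 kcal/mol. At the saddle point, for C1-C7 eight of ten of the card's reactions have 2.13 Å to 2.20 Å, the card estimates 2.16 Å, and the calculation gives 2.20 Å; for O3-C9 eight of ten of the card's reactions have 2.07 Å to 2.24 Å, the card estimates 2.16 Å, and the calculation gives 2.07 Å.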